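The bonds to make and break are read from the labels of the reaction as drawn, `CCC[CH2:7][OH:1].CC(C)[N:3]=[CH2:5]>>CCC[CH:7]=[O:1].CC(C)[NH:3][CH3:5]`: H7-C5 and H1-N3 form, H7-C7 and O1-H1 break. As drawn, from left to right, this step is an uncatalysed transfer of two hydrogens from an alcohol to an imine. The alcohol is `CCC[CH2:7][OH:1]`: C7 ends an unbranched chain and carries O1, H7, another hydrogen and the propyl remainder of the chain, while O1 carries H1. The imine is `[CH2:5]=[N:3]C(C)C`, in which C5 is a methylene end, double-bonded to N3, and N3 bears an isopropyl group. H7 passes from C7 to C5, and H1 passes from O1 to N3. C7-O1 rises to a double bond and C5-N3 drops to a single bond. On the product side stand two molecules. One is the aldehyde butanal, `CCC[CH:7]=[O:1]`, in which C7 carries a double bond to O1, one hydrogen and the propyl chain. The other is the amine `[CH3:5][NH:3]C(C)C`, in which N3 carries the former H1, the isopropyl group and C5, now a methyl carbon with the former H7 as one of its three hydrogens. Electronic energies in the gas phase are used throughout; reaction energies are differences between the separate, relaxed molecules of the two sides; only the level of the energy changes: the geometries are those of B3LYP-D3(BJ)/def2-SVP. This step's reaction energy is -9.5 kcal/mol at B3LYP-D3(BJ)/def2-SVP and -8.1 kcal/mol at B3LYP-D3(BJ)/def2-TZVP: a shift of +1.4 kcal/mol. In this class, with 168 steps counted, the median shift is +2.1 kcal/mol and eight of ten fall between +1.2 kcal/mol and +3.2 kcal/mol; this step, one of those counted, lies inside that span. On a further step of the class, the class's rule gives its reaction energy at B3LYP-D3(BJ)/def2-TZVP as the one at B3LYP-D3(BJ)/def2-SVP plus 2.1 kcal/mol, allowing 1.1 kcal/mol, that span's farthest reach from its median; it is the shift's spread that the margin measures: how near either level comes to the true value is another matter. For this step the rule yields -9.5 kcal/mol plus 2.1 kcal/mol, that is -7.4 kcal/mol; at B3LYP-D3(BJ)/def2-TZVP the calculation gives -8.1 kcal/mol; the difference, 0.7 kcal/mol, is inside the margin.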